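In `COC(=O)[CH:2]=[N+:8]=[N-:7].FC(F)(F)[C:5]#[N:6]>>COC(=O)[C@@H:2]1[N:8]=[N:7][N:6]=[C:5]1C(F)(F)F` you have to make two new bonds, C2-C5 and N7-N6, and no bond breaks outright. C2-N8 drops to a single bond, and C5-N6 goes from triple to double in the same step. Follow the labels round and you will see a ring of five atoms close: C2, N8, N7, N6 and C5.

Now look at what we vary. The molecule in that scheme is `COC(=O)[CH:2]=[N+:8]=[N-:7]`, the methoxycarbonyl member. Put hydrogen in place of the methoxycarbonyl group and you have `[CH2:2]=[N+:8]=[N-:7]`, the hydrogen member, while the partner `N#CC(F)(F)F` stays as it is. Where does the group sit? On C2, an atom that gains a bond. The change stands directly on a reacting atom.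

What happens to the barrier, then? And what do you find at the two new bonds? Let us settle the terms for the energies: what follows is electronic energy at ωB97M-V/def2-TZVP on geometries from B3LYP-D3(BJ)/def2-SVP in the gas phase wherever nothing else is named, with each barrier counted from the separated molecules. Turning to the pair, from the hydrogen member to the methoxycarbonyl member the barrier in electronic energy above the separated molecules at ωB97M-V/def2-TZVP//B3LYP-D3(BJ)/def2-SVP in the gas phase goes up by 6.9 kcal/mol, from 10.4 kcal/mol to 17.3 kcal/mol.

Now take the transition states bond by bond. The group stands on C2. The bond to ask about next is C2-C5. The optimised structures have a C2-C5 distance of 1.96 Å at the transition state of the methoxycarbonyl member and a C2-C5 distance of 1.99 Å at the transition state of the hydrogen member. And N7-N6, the other new bond? N7-N6 at the transition state of the hydrogen member, 2.45 Å, is longer than that bond at the transition state of the methoxycarbonyl member, 2.30 Å.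

How far have the two bonds come? For that you need bond orders, and the bond orders are of Wiberg's kind, in the IAO basis, at B3LYP-D3(BJ)/def2-SVP. Comparing the members, the mean share of their change in bond order that the two forming bonds have made at the transition state of the methoxycarbonyl member, 37%, is larger than that at the transition state of the hydrogen member, 31%. Where on the path do these structures stand? The transition state is early in both members. Within the methoxycarbonyl member, which new bond has come further? At the transition state of the methoxycarbonyl member, C2-C5 is further along than N7-N6. How evenly do the bonds change? The methoxycarbonyl member shows a synchronicity of 0.73 at the transition state of the methoxycarbonyl member, and the hydrogen member shows a synchronicity of 0.68 at the transition state of the hydrogen member.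

Where does each step end? You can draw both rings: `COC(=O)[C@@H]1N=NN=C1C(F)(F)F` and `FC(F)(F)C1=NN=NC1`. Set the two reactions side by side, and the reaction energy in electronic energy between the separate, relaxed molecules of the two sides at ωB97M-V/def2-TZVP//B3LYP-D3(BJ)/def2-SVP in the gas phase for the methoxycarbonyl member, -11.4 kcal/mol, is higher than that for the hydrogen member, -22.9 kcal/mol.

Does the N7-N6 distance at the transition state go along with the barrier here?

In this pair the lower barrier in electronic energy above the separated molecules at ωB97M-V/def2-TZVP//B3LYP-D3(BJ)/def2-SVP in the gas phase goes with the longer N7-N6 distance at the transition state.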